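I read the groups around the reacting atoms in this drawing: `C/[N:9]=[CH:7]/[C:8](F)=[CH:3]\[O:6][SiH:4](C)C>>C[N:9](/[CH:7]=[C:8](/F)[CH:3]=[O:6])[SiH:4](C)C`. Si4 carries a hydrogen and two methyl groups, and it sits on O6. O6 is bonded to C3, and C3 bears a hydrogen. C3 is double-bonded to C8, and C8 carries the fluorine. C8 is joined to C7, and C7 is double-bonded to N9. N9 carries a methyl group and has no silicon on the left side.

The step drawn here, read from left to right, is a 1,5-shift of a silyl group from oxygen to nitrogen.

I name the bonds now. N9-Si4 forms. O6-Si4 breaks. C3-O6 rises to a double bond, and C7-C8 rises to a double bond. N9-C7 drops to a single bond, and C8-C3 drops to a single bond.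

What would someone expect from these structures alone? The forecaster pictured silicon as five-coordinate on the way across, bound to both O6 and N9. The forecaster reasoned that silicon should tolerate this readily. The lone pair on N9 should be well placed to attack silicon. The forecaster expected a cost from folding the chain and from partly losing the enol ether conjugation.

The end point would depend on two opposing effects. The forecaster reasoned that a silicon-oxygen bond should be stronger than a silicon-nitrogen bond, which would disfavour the product. The push-pull pairing of enamine and aldehyde should favour the product. The forecaster judged that bond strength would dominate slightly, and that the step should be uphill.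

Now I need real energies. Unless something else is named, an energy here is an electronic energy at ωB97M-V/def2-TZVP on geometries from B3LYP-D3(BJ)/def2-SVP in the gas phase, and a barrier is counted from the reactant at its lowest located minimum.

I start with the bare climb to the saddle point. The calculation gives a barrier of 7.0 kcal/mol in electronic energy above the reactant at its lowest located minimum at ωB97M-V/def2-TZVP//B3LYP-D3(BJ)/def2-SVP in the gas phase. The blind forecast of 20.0 kcal/mol for the barrier in electronic energy above the reactant at its lowest located minimum at ωB97M-V/def2-TZVP//B3LYP-D3(BJ)/def2-SVP in the gas phase was 13.0 kcal/mol too high.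

I commit to that number and change the kind of energy. Zero-point energy comes next, with a barrier of 7.7 kcal/mol in electronic energy with zero-point energy above the reactant at its lowest located minimum at ωB97M-V/def2-TZVP//B3LYP-D3(BJ)/def2-SVP in the gas phase. For enthalpy I write down a barrier of 6.8 kcal/mol in enthalpy above the reactant at its lowest located minimum at ωB97M-V/def2-TZVP//B3LYP-D3(BJ)/def2-SVP in the gas phase. The free energy brings a barrier of 9.6 kcal/mol in free energy (harmonic, 1 atm) above the reactant at its lowest located minimum at ωB97M-V/def2-TZVP//B3LYP-D3(BJ)/def2-SVP in the gas phase. I turn to the low modes and find a barrier of 9.0 kcal/mol in free energy (low modes after Grimme, 1 atm) above the reactant at its lowest located minimum at ωB97M-V/def2-TZVP//B3LYP-D3(BJ)/def2-SVP in the gas phase.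

The standard state remains. For dissolved species, the standard state of a free energy is the reference concentration to which every species is referred. With that choice, the harmonic treatment has a barrier of 9.6 kcal/mol in free energy (harmonic, 1 M) above the reactant at its lowest located minimum at ωB97M-V/def2-TZVP//B3LYP-D3(BJ)/def2-SVP in the gas phase. The low-mode treatment has a barrier of 9.0 kcal/mol in free energy (low modes after Grimme, 1 M) above the reactant at its lowest located minimum at ωB97M-V/def2-TZVP//B3LYP-D3(BJ)/def2-SVP in the gas phase.

Now I keep the geometries and change the level. The barrier in electronic energy above the reactant at its lowest located minimum in the gas phase, always with the saddle point and the minima on both sides as optimised at B3LYP-D3(BJ)/def2-SVP, comes to 6.1 kcal/mol at B3LYP-D3(BJ)/def2-SVP, 7.5 kcal/mol at B3LYP/6-31G(d), 7.6 kcal/mol at ωB97X-D/6-311+G(d,p) and 7.0 kcal/mol at ωB97M-V/def2-TZVP. I set two of these against the geometry's own level. Set against B3LYP-D3(BJ)/def2-SVP, B3LYP/6-31G(d)//B3LYP-D3(BJ)/def2-SVP raises the barrier, counted from the reactant at its lowest located minimum, by 1.4 kcal/mol, both in electronic energy in the gas phase. Set against B3LYP-D3(BJ)/def2-SVP, ωB97X-D/6-311+G(d,p)//B3LYP-D3(BJ)/def2-SVP raises the barrier, counted from the reactant at its lowest located minimum, by 1.5 kcal/mol, both in electronic energy in the gas phase.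

Where does the step lead? The path ends with a reaction energy in electronic energy between the minima at the two ends of the path at B3LYP-D3(BJ)/def2-SVP in the gas phase that comes to -0.2 kcal/mol. The calculation also has a reaction energy in electronic energy between the minima at the two ends of the path at ωB97M-V/def2-TZVP//B3LYP-D3(BJ)/def2-SVP in the gas phase that comes to 2.2 kcal/mol. I close with a reaction energy in electronic energy between the separate, relaxed molecules of the two sides at ωB97M-V/def2-TZVP//B3LYP-D3(BJ)/def2-SVP in the gas phase that comes to 2.2 kcal/mol. The blind forecast of 5.0 kcal/mol for the reaction energy in electronic energy between the separate, relaxed molecules of the two sides at ωB97M-V/def2-TZVP//B3LYP-D3(BJ)/def2-SVP in the gas phase was 2.8 kcal/mol too high.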